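How large is the barrier? I turn to the drawing.

`COC#C[C@@]1(C)O[C@@H]2OC(=O)N(C(=O)CCl)[C@@H]2C[C:4]1=[O:3].[FeH2:5]<-1<-2(<-[P](CC[NH:8]2CC[P:6]1(C)C)(C)C)<-[C-]#[O+]>>COC#C[C@@]1(C)O[C@@H]2OC(=O)N(C(=O)CCl)[C@@H]2C[C@@H:4]1[O-:3].[FeH+:5]<-1<-2(<-[C-]#[O+])<-[P](C)(C)CC[NH:8]2CC[P:6]1(C)C`

The step is the shift of a hydride from a pincer complex of iron to a carbonyl group, as far as the ion pair. Arrows in the drawing mark ligands that give both electrons of the bond. The neural network potential OrbMol v2 gave structures and energies. I start at the metal. The ligands of Fe5 at the start include carbon monoxide and an amine pincer with two dimethylphosphino arms. H5a and H5b also sit on Fe5, and N8 carries H8. Now the partner. It is a ketone: C4 carries O3 and belongs to a ring fused to another ring. That other ring holds a nitrogen with a chloroacetyl group. The carbon beside C4 carries a methyl group, a ring oxygen and a methoxyethynyl group. In the drawing C4-H5b forms while Fe5-H5b breaks. At the start the two molecules lie together as one complex. This is a single step of the cycle, from a complex taken as already formed. The complex was taken as a singlet throughout.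

The forecaster had the drawing, the kind of step, the method and a note on the starting form, and no number. The forecaster began with the iron and reasoned that H5b and H5a lay opposite each other on Fe5, each weakening the other's hold, which left H5b strongly hydridic. The carbon monoxide drew some electron density away, yet it judged that the electron-rich phosphino arms and the amine donor kept the metal a strong hydride donor, and the methyl groups on phosphorus left the way to the ketone open. It took the ketone as activated, with C4 next to a quaternary carbon bearing the electron-withdrawing ring oxygen and alkynyl group, and it saw little hindrance for a hydride. Most weight went on H8, which it expected to hold O3 as charge built, a help that mattered greatly in the gas phase, where separating charge costs dearly, and on that ground it settled on a modest barrier, counted from a hydrogen-bonded starting complex. The product it pictured as a contact ion pair, with an open site on the cationic iron opposite H5a and the alkoxide held by H8 and by electrostatics, which pointed to a roughly thermoneutral step that released a little energy. With a strong donor and a near-neutral step, it placed the saddle point fairly central, perhaps a touch early, with H5b somewhat stretched on iron and still far from C4.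

Now I read the calculation. I want the moving hydrogen first. C4-H5b comes to 1.76 Å at the top of the barrier. For C4-H5b at the saddle the guess was 1.65 Å, 0.11 Å too short. At the top of the barrier Fe5-H5b measures 1.66 Å. For Fe5-H5b at the saddle the guess came to 1.70 Å, 0.04 Å too long. I check the oxygen end next. O3···H8 is 1.89 Å at the top of the barrier. N8-H8 reads 1.02 Å at the top of the barrier, and O3-C4 measures 1.24 Å at the top of the barrier. Then the iron. Fe5-H5a stands at 1.54 Å at the top of the barrier, and at the top of the barrier Fe5-N8 reads 2.07 Å. Fe5-P6 measures 2.21 Å at the top of the barrier.

Now the energies. OrbMol v2 imitates ωB97M-V/def2-TZVPD, and a small network taught at that level on similar steps corrected the electronic energies. Electronic energies include no zero-point energy, while a hydrogen moves in this step. The scale is gas-phase electronic energy, from the first minimum. My answer is an 8.0 kcal/mol barrier. One arrangement and conformer of the partners was followed, and a lower one may exist. On the barrier the forecaster gave 9.0 kcal/mol, which is 1.0 kcal/mol too high. The step ends 4.5 kcal/mol below its start. The guess of -3.0 kcal/mol for end minus start lay 1.5 kcal/mol too high. I also note a barrier of 12.5 kcal/mol for the way back.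

One last look at the ions. At the end H8 is still on N8 and holds O3, and the two ions lie together as a pair. At the end H5b still bridges to Fe5, a contact that is not drawn. Bond lengths at the start and the end are left out, as too few were checked.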